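Two groups stand at the reacting atoms of `COc1ccc(-[n:2]2[n:3][c:1](C)[o:4][c:7]2=O)cc1`: a para-methoxyphenyl group on N2 and a methyl group on C1. The reaction as drawn is `COc1ccc(-[n:2]2[n:3][c:1](C)[o:4][c:7]2=O)cc1>>COc1ccc([N-:2][N+:3]#[C:1]C)cc1.O=[C:7]=[O:4]`. As drawn, from left to right, this step is a loss of carbon dioxide from a 1,3,4-oxadiazol-2(3H)-one to a nitrile imine. The reactant holds a five-membered ring of N2, N3, C1, O4 and C7, with the two nitrogens side by side and O4 between the two carbons. N2 has three neighbours, namely N3, C7 and the ipso carbon of the arene, while N3 bears no substituent. C1 has N3, O4 and the methyl carbon as neighbours. C7 is a carbonyl carbon: beyond its ring bonds to N2 and O4 it carries an exocyclic oxygen, drawn double. Two ring bonds break, C1-O4 and N2-C7, and the ring opens at both. C7-O4 rises to a double bond, and the fragment of C7 with its two oxygens is `O=C=O`, carbon dioxide. The remaining atoms form the open chain of the nitrile imine `C[C:1]#[N+:3][N-:2]c1ccc(OC)cc1`. There C1-N3, drawn double in the ring, is drawn triple, and C1 has two neighbours. N3 carries a formal positive charge, and N2, now bonded to N3 and the ipso carbon, carries a formal negative charge. All barriers rest on electronic energies from B3LYP-D3(BJ)/def2-SVP; the geometries are those optimised in the gas phase, and a solvent model enters by single-point energies on them; every barrier is taken from the reactant at its lowest located minimum. From a conductor-like polarizable continuum model of acetonitrile to the SMD (solvation model based on density) continuum model of acetonitrile this step's barrier goes from 50.3 kcal/mol to 50.5 kcal/mol; that makes a shift of +0.2 kcal/mol. Looking at all 111 counted steps of this class, the median of the shifts is +0.5 kcal/mol, and +0.2 kcal/mol to +0.8 kcal/mol is the span of eight in ten; this step, itself counted, lies at the lower edge of that span. Should a further step of the class come up, the class's rule gives that step's barrier in the SMD model of acetonitrile as the one in the conductor-like model of acetonitrile plus 0.5 kcal/mol; the margin that goes with the estimate is 0.3 kcal/mol (so far does the span reach from its median); no error of a continuum model is in that margin, only the spread of the shift; at 0.3 kcal/mol the margin is over half of the median's 0.5 kcal/mol: the rule says which way the barrier shifts rather than how far. This step's barrier by the rule is 50.3 kcal/mol plus 0.5 kcal/mol, which is 50.8 kcal/mol; computed in the SMD model of acetonitrile, the barrier is 50.5 kcal/mol, so that 0.3 kcal/mol lies between the two, inside the margin; without the 0.5 kcal/mol of the rule the gap is 0.2 kcal/mol, the smaller of the two: here the 0.5 kcal/mol takes the estimate further off.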